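`CC[C@@H:3](C(C)C)[C:5](=O)[N:6]=[N+:7]=[N-:8]`

Bonds to account for, by label: C3-N6, C3-C5 and N6-N7, in `CC[C@@H:3](C(C)C)[C:5](=O)[N:6]=[N+:7]=[N-:8]>>CC[C@@H:3](C(C)C)[N:6]=[C:5]=O.[N:7]#[N:8]`.

As drawn, from left to right, this step is a Curtius rearrangement.

Left side, one molecule: an acyl azide. C5 is its carbonyl carbon, and the azide chain runs from C5 through N6 and N7 to N8, with a formal plus charge on N7 and a formal minus charge on N8. C3 is the carbon bonded to C5, a stereocentre that also bears a hydrogen, an ethyl group and an isopropyl group. Right side, two molecules: an isocyanate and dinitrogen. The isocyanate has C5 between N6 and the oxygen, and it is attached to C3 through N6. Dinitrogen is N7 and N8 as a separate neutral molecule. New on the product side: C3-N6. Gone: C3-C5 and N6-N7. As drawn, C5-N6 rises to a double bond and N7-N8 rises to a triple bond. No formal charge is drawn on the product side. The stereo marks at C3 put N6 in the product exactly where C5 stands in the reactant, so the drawn handedness at C3 is the same on both sides.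

The geometries, the harmonic frequencies and the energies all come from one level, B3LYP-D3(BJ)/def2-SVP in the gas phase; in this class one molecule becomes two; the two reaction energies told here are taken between the separate, relaxed molecules of the two sides, as the product side's energy less the reactant side's; 298.15 K, every species an ideal gas at 1 atm.

This step's reaction energy is -45.5 kcal/mol in electronic energy and -58.3 kcal/mol in free energy: a correction of -12.8 kcal/mol.

-11.1 kcal/mol is the entropy term by itself: splitting one molecule into two trades vibration for translation and rotation; the rest of the correction, -1.7 kcal/mol, is zero-point energy and thermal enthalpy.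

Over all 8,144 computed steps in which one molecule becomes two, whatever their class, none larger than 24 non-hydrogen atoms, the median correction is -15.1 kcal/mol, four in five from -17.1 kcal/mol to -13.3 kcal/mol; so a step of no known class is estimated by its electronic reaction energy less 15.1 kcal/mol, with 2.0 kcal/mol as the margin. That margin comes from the steps counted, most of which lose a small molecule, and does not hold for every class: many steps that split a molecule take off about 18 kcal/mol.

In this one class 224 steps are counted: median correction -12.7 kcal/mol, four fifths of them between -13.3 kcal/mol and -12.0 kcal/mol; the step told here stands inside that range.

On a further step of the class the estimate of the reaction energy in free energy is its electronic reaction energy less 12.7 kcal/mol, give or take 0.7 kcal/mol (how far that range reaches from its median); such a margin covers the correction alone and says nothing of how accurate either reaction energy is.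

For this step the coarser estimate is -60.6 kcal/mol, the computed value -58.3 kcal/mol: 2.3 kcal/mol away, outside the coarser rule's margin of 2.0 kcal/mol.

The class's rule, worked likewise: -45.5 kcal/mol less 12.7 kcal/mol gives -58.2 kcal/mol, 0.1 kcal/mol from the computed -58.3 kcal/mol, inside the class's margin of 0.7 kcal/mol; of the two the class's rule lands nearer. This step's electronic reaction energy is better taken from ωB97M-V/def2-TZVP, which on the same geometries gives -54.4 kcal/mol.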